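The bonds to be made and broken are named by the atom labels of the reaction as drawn: `[BH3-:4][NH3+:3].c1ccc([C:6](C2CC2)=[O:2])cc1>>[BH2:4][NH2:3].c1ccc([C@@H:6](C2CC2)[OH:2])cc1`. As drawn, from left to right, this step is a transfer of two hydrogens from an amine borane to a carbonyl group. The amine borane `[BH3-:4][NH3+:3]` has a single bond between B4 and N3, with a formal negative charge on boron and a formal positive charge on nitrogen. Boron carries three hydrogens, H4 among them, and nitrogen carries three, H3 among them. The ketone `[O:2]=[C:6](c1ccccc1)C1CC1` has its carbonyl carbon C6 double-bonded to O2, and C6 also bears a phenyl ring and a three-membered cyclopropyl ring. H4 passes from B4 to C6, so that B4-H4 breaks and H4-C6 forms. H3 passes from N3 to O2, so that H3-N3 breaks and H3-O2 forms. C6-O2 drops to a single bond. New in the products `[BH2:4][NH2:3]` and `[OH:2][C@@H:6](c1ccccc1)C1CC1`: no formal charge stands on B4 or N3, C6 is a stereocentre bearing the former H4, and O2 is a hydroxyl oxygen bearing the former H3. Electronic energies in the gas phase, barriers from the separated molecules; both levels on geometries from B3LYP-D3(BJ)/def2-SVP. From B3LYP-D3(BJ)/def2-SVP to ωB97M-V/def2-TZVP this step's barrier goes from 3.6 kcal/mol to 8.7 kcal/mol: by +5.1 kcal/mol. The 53 steps of its class computed alike show +5.4 kcal/mol in the median for that change, eight of ten between +5.1 kcal/mol and +6.2 kcal/mol: this step lies at the lower edge of that span. What carries over to a next step computed alike is the barrier at B3LYP-D3(BJ)/def2-SVP plus the class's median, with an allowance of 0.8 kcal/mol, as an estimate of the barrier at ωB97M-V/def2-TZVP: the sum lay that near in eight of ten or more of the steps counted. With nothing added this step's barriers at B3LYP-D3(BJ)/def2-SVP and at ωB97M-V/def2-TZVP lie 5.1 kcal/mol apart; the sum with the median, 9.0 kcal/mol, is 0.3 kcal/mol off, within the allowance. This step is one of the 53 steps counted.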